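In `CS[C:3](=[S:9])[O:5][c:1]1ccc(OC(C)C)cc1>>CS[C:3]([S:9][c:1]1ccc(OC(C)C)cc1)=[O:5]`, the left side has C3 bonded to three heteroatoms: S9 through a double bond, O5 through a single bond, and the sulfur of a methylthio group through a single bond. O5 bridges C3 and C1, and C1 is a carbon of a benzene ring that bears an isopropoxy group para to C1. The step drawn here, read from left to right, is a 1,3 shift of an aryl group from oxygen to sulfur in O-aryl thiono compounds. The two ring neighbours of C1 each bear one hydrogen. The isopropoxy oxygen links the ring to a carbon with two methyl groups and one hydrogen. On the left, S9 is a terminal atom with C3 as its one partner. On the right, the molecule has a carbonyl group at C3: O5 is the terminal atom, and S9 is the bridge between C3 and C1. C3 on that side bears two sulfur atoms, S9 with the aryl ring and the other with the methyl group. The new bond is C1-S9, formed at the ring carbon that held O5, and C1-O5 is lost. O5-C3 rises to a double bond, and C3-S9 drops to a single bond. Both sides are neutral molecules, drawn with no formal charge, and they share one molecular formula. The geometries come from B3LYP-D3(BJ)/def2-SVP and stay the same at both levels; a reaction energy is the difference between the reactant and the product, each at its lowest located minimum; the comparison is of electronic energies in the gas phase. The reaction energy of this step is -14.2 kcal/mol at B3LYP-D3(BJ)/def2-SVP, -15.9 kcal/mol at ωB97M-V/def2-TZVP: a shift of -1.7 kcal/mol. Over 253 counted steps of this class, the shift has a median of -1.4 kcal/mol, eight of ten from -1.9 kcal/mol to -1.0 kcal/mol; this step is among those counted and lies inside that span. Given a further step of the class, the estimate of the reaction energy at ωB97M-V/def2-TZVP is the value at B3LYP-D3(BJ)/def2-SVP less 1.4 kcal/mol, usually to within 0.5 kcal/mol (how far that span reaches from its median); what the margin covers is the shift's spread among the counted steps, not the error of either level. Applied to this step, the rule turns -14.2 kcal/mol into -15.6 kcal/mol (less 1.4 kcal/mol); at ωB97M-V/def2-TZVP the calculation gives -15.9 kcal/mol; the difference, 0.3 kcal/mol, is inside the margin; without the median shift the two values lie 1.7 kcal/mol apart.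

How often such an estimate holds was counted on some computed cases of the class; for further cases it may hold less often.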